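`[CH:5]#[N+:6][NH-:3].COC(OC)[CH:1]=[CH2:7]`

Reading the drawing: on the alkene, C1 carries a dimethoxymethyl group and one hydrogen and C7 is a methylene end; on the other partner, C5 carries one hydrogen, N6 between C5 and N3 has a formal plus charge, and N3 carries one hydrogen and a formal minus charge: `[CH:5]#[N+:6][NH-:3].COC(OC)[CH:1]=[CH2:7]>>COC(OC)[C@H:1]1[CH:5]=[N:6][NH:3][CH2:7]1`. The step drawn here, read from left to right, is a 1,3-dipolar cycloaddition of a nitrile imine to an alkene. Two bonds form. C5-C1 joins the carbon end of the three-atom chain to the alkene carbon that bears the dimethoxymethyl group, and N3-C7 joins the nitrogen end of that chain to the methylene end. On the alkene side, C1-C7 drops to a single bond. On the other side, C5-N6, drawn as a triple bond in the reactant, drops to a double bond. The product is a ring of five atoms, in the order C1, C5, N6, N3, C7, with no formal charge on any atom. C1 is a stereocentre in the product, drawn with one defined configuration. The level is B3LYP-D3(BJ)/def2-SVP throughout, and the kind of energy is electronic; the structures are the gas-phase ones throughout, and a solvent model is laid on them in single-point calculations; barriers are heights above the separated molecules. For this step the calculation gives a barrier of 3.8 kcal/mol in the gas phase and of 5.9 kcal/mol in a conductor-like polarizable continuum model of acetonitrile; the shift with the change of medium is +2.1 kcal/mol. Taking the 217 counted steps of the class together, the barrier shifts by a median of +2.2 kcal/mol, in eight of ten steps by +1.4 kcal/mol to +3.0 kcal/mol; this step is one of the counted; it lies within that span. If a further step of this class is in question, the barrier in the conductor-like model of acetonitrile is estimated as the one in the gas phase plus 2.2 kcal/mol, the margin being 0.8 kcal/mol, the farthest that the span runs from its median; the margin is as wide as the shift scatters in the class and says nothing of a model's accuracy. Taking this step as the case, 3.8 kcal/mol plus 2.2 kcal/mol is 6.0 kcal/mol; the barrier computed in the conductor-like model of acetonitrile is 5.9 kcal/mol; the two lie 0.1 kcal/mol apart, inside the margin; with nothing added the gap would be 2.1 kcal/mol.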